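Let us start with what stands on the board: `[H]/[N:3]=[CH:9]/[C:7](C)=[C:10]=[NH:8].C=[CH2:5]>>[H]/[N:8]=[C:10](\[C:7](C)=[CH:9]/[NH2:3])[CH:5]=C`. In `[H]/[N:3]=[CH:9]/[C:7](C)=[C:10]=[NH:8]`, C7 carries a methyl group and is bonded to both C9 and C10. C9 has a double bond to N3, and C10 has double bonds to C7 and N8. The partner `C=[CH2:5]` holds only carbon and hydrogen, and H5 sits on its carbon C5. Reading across to `[H]/[N:8]=[C:10]([CH:5]=C)\[C:7](C)=[CH:9]/[NH2:3]`, we find C5 on C10 and the former H5 on N3. So two bonds form, C10-C5 and N3-H5, and C5-H5 breaks. In the same step N3-C9 drops to a single bond, C7-C9 rises to a double bond and C10-C7 drops to a single bond.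

The saddle point and the minima on both sides are optimised at B3LYP-D3(BJ)/def2-SVP. At the saddle point, six of the seven named atoms form a ring, and one bond that changes only in its computed order, C10-N8, lies outside it. Every other level here is a single point on those structures. How high is the barrier at the geometry's own level? What does each of the other levels give for this saddle point, and how far does each stand from the geometry's own level?

The level is B3LYP-D3(BJ)/def2-SVP in the gas phase and the energies are given in electronic energy, unless something else is named; a barrier is counted from the separated molecules. The calculation gives a 32.0 kcal/mol barrier in electronic energy above the separated molecules at B3LYP-D3(BJ)/def2-SVP in the gas phase.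

We take the names in order, beginning with the one that shares its basis set with the geometry's level. That single point comes to a 37.6 kcal/mol barrier in electronic energy above the separated molecules at B3LYP/def2-SVP//B3LYP-D3(BJ)/def2-SVP in the gas phase.

Then come the two levels that share a second basis set. The first of them yields a 41.0 kcal/mol barrier in electronic energy above the separated molecules at M06-2X/def2-TZVP//B3LYP-D3(BJ)/def2-SVP in the gas phase. The second yields a 41.2 kcal/mol barrier in electronic energy above the separated molecules at ωB97M-V/def2-TZVP//B3LYP-D3(BJ)/def2-SVP in the gas phase.

Now we set each of these beside the geometry's own level, keeping the same order.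

In electronic energy in the gas phase, the change from B3LYP-D3(BJ)/def2-SVP to B3LYP/def2-SVP//B3LYP-D3(BJ)/def2-SVP raises the barrier, counted from the separated molecules, by 5.6 kcal/mol.

We turn to the first level on the second basis set: in electronic energy in the gas phase, the change from B3LYP-D3(BJ)/def2-SVP to M06-2X/def2-TZVP//B3LYP-D3(BJ)/def2-SVP raises the barrier, counted from the separated molecules, by 8.9 kcal/mol.

For the last of the three, in electronic energy in the gas phase, the change from B3LYP-D3(BJ)/def2-SVP to ωB97M-V/def2-TZVP//B3LYP-D3(BJ)/def2-SVP raises the barrier, counted from the separated molecules, by 9.2 kcal/mol.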